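Let us begin with what the forecaster could see: the structures, the bonds that change, the level, the medium and the question. It saw no number of the calculation. So we put on the board what it had, the reaction as drawn: `N=[C:3]=[N:8][CH:5]=[CH2:9].C=[CH:4]O>>[H]/N=[C:3](/[N:8]=[CH:5]\[CH3:9])[C:4](=C)O`. Partner A is `C=[CH:4]O`, which bears C4 and H4, and partner B is `[CH2:9]=[CH:5][N:8]=[C:3]=N`, which bears C3, C5, N8 and C9.

We read the drawing slowly. C4 carries the hydroxyl group, a methylene end and H4. C3 stands between two nitrogens, one of them N8, and N8 leads on to C5 and the terminal carbon C9. Two bonds form, C3-C4 and C9-H4, and one breaks, C4-H4. So H4 leaves C4 for C9, and C9 ends as a methyl carbon. In the product C3-N8 has dropped to a single bond, C5-N8 has risen to a double bond and C9-C5 has dropped to a single bond. The reacting atoms form a ring of six: C3, C4, H4, C9, C5 and N8.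

From here we follow the forecaster's reasoning. The forecaster pictured a six-centred shift of the ene type, with the new carbon-carbon bond forming as the hydrogen walks across the ring. It reasoned that a carbon-hydrogen bond on a doubly bonded carbon would be strong and poorly aligned with the pi system. Breaking that bond should cost much more than in an ordinary ene reaction. The forecaster thought the hydroxyl group would help C4 approach C3. The forecaster judged that the cost of the broken bond would dominate the barrier. For the geometry, the forecaster assumed that the hydrogen transfer would be the hard part. It expected C3-C4 to be still long at the saddle point and C9-H4 to be already fairly short. The forecaster concluded that the transition state would be central, with bond formation under way and neither bond complete.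

Now we set the calculation beside all this. We need one convention on the board before any energy: barriers are counted from the complex of the two partners; unless something else is named they are given in electronic energy, in the gas phase, at ωB97M-V/def2-TZVP//B3LYP-D3(BJ)/def2-SVP. In the calculation, with the saddle point and the minima on both sides kept as optimised at B3LYP-D3(BJ)/def2-SVP, the barrier in electronic energy above the complex of the two partners in the gas phase comes to 43.4 kcal/mol at B3LYP-D3(BJ)/def2-SVP, 48.3 kcal/mol at M06-2X/def2-TZVP and 48.1 kcal/mol at ωB97M-V/def2-TZVP. As to the height of the step, the blind forecast of 38.0 kcal/mol for the barrier in electronic energy above the complex of the two partners at ωB97M-V/def2-TZVP//B3LYP-D3(BJ)/def2-SVP in the gas phase lies 10.1 kcal/mol under the calculated value. The step as a whole comes with a reaction energy of -20.2 kcal/mol in electronic energy between the minima at the two ends of the path at ωB97M-V/def2-TZVP//B3LYP-D3(BJ)/def2-SVP in the gas phase.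

Next we draw the saddle point with its distances. The new bond to hydrogen finishes with a C9-H4 distance of 1.10 Å at the product end of the path, and the optimised structure in between has a C9-H4 distance of 1.60 Å at the transition state. The forecast of 1.42 Å for C9-H4 is 0.18 Å shorter than the calculated value. We move across the ring to the carbon-carbon contact, where the path ends with a C3-C4 distance of 1.50 Å at the product end of the path, and the computed saddle point has a C3-C4 distance of 1.83 Å at the transition state. On this distance, the forecast of 2.10 Å for C3-C4 is 0.27 Å longer than the calculated value. The bond that breaks starts from a C4-H4 distance of 1.10 Å at the reactant end of the path and stands at a C4-H4 distance of 1.26 Å at the transition state.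

Distances alone leave us wanting a second measure, so we add one: by bond order is meant the Wiberg bond order in the IAO basis, by charge the IAO charge, at B3LYP-D3(BJ)/def2-SVP. For the three bonds that form or break, we write down C3-C4 with a bond order of 0.55 at the transition state, C9-H4 with a bond order of 0.29 and C4-H4 with a bond order of 0.58. Around the rest of the ring we have C3-N8 with a bond order of 1.37, C5-N8 with a bond order of 1.47 and C9-C5 with a bond order of 1.42. Between the two molecules, partner A has given up 0.14 e of charge at the transition state, and partner B has taken up 0.14 e of charge at the transition state. Counted as progress, C3-C4 stands at 54% of its change in bond order at the transition state, and C9-H4 stands at 30% of its change in bond order. In the same terms, C4-H4 stands at 38% of its change in bond order. At the transition state, C3-C4 is further along than C9-H4, and C3-C4 is further along than C4-H4 at the transition state. On average the three forming and breaking bonds stand at 41% of their change in bond order at the transition state. The blind forecast that the transition state would be central holds: the saddle point is central.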